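Start with what sits on the reacting atoms in this reaction: `C[N:5](C)[C:2]1(O)N=N[C:7](=O)[O:8]1>>C[N:5](C)[C:7](=O)/N=N\[C:2](O)=[O:8]`. The steps classed with this one are steps that start from one molecule, taken from two public data sets and computed anew; they share one pattern of bonds with it: a carbon-nitrogen bond forms, a carbon-nitrogen bond breaks, a carbon-oxygen bond breaks and a carbon-oxygen single bond becomes a double bond. Membership goes by the changing bonds and by which of them share an atom, not by what else the molecule bears; the largest member has 10 non-hydrogen atoms.

What are you looking at on the left? It is a single neutral molecule built on a ring of five atoms: C2, two nitrogens joined by a double bond, C7 and O8. What does C2 carry? It has four single bonds: one to a ring nitrogen, one to the ring oxygen O8, one to a hydroxyl group and one to N5, the nitrogen of a dimethylamino group. And C7? It is a carbonyl carbon, with its oxygen outside the ring, and its two other neighbours are the second ring nitrogen and O8. O8 links the two carbons, and N5 bears two methyl groups beside its bond to C2.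

Now keep your eye on N5. Where does it go? N5-C2 breaks and N5-C7 forms, which moves the dimethylamino group from one ring carbon to the other. What happens to O8? C7-O8 breaks, which opens the ring, and C2-O8 rises to a double bond. At the saddle point, N5, C2, O8 and C7 form a ring of four atoms. What is new in the product? It is an open chain with a dimethylamide group at C7 and a carboxylic acid group at C2, the two drawn cis across the nitrogen-nitrogen double bond.

Electronic energies in the gas phase, barriers from the minimum at the reactant end of the path; both levels on geometries from B3LYP-D3(BJ)/def2-SVP. At B3LYP/def2-SVP this step's barrier is 43.7 kcal/mol, at B3LYP-D3(BJ)/def2-SVP 41.6 kcal/mol: a move by -2.1 kcal/mol. Its class, 128 steps computed alike, has a median of -0.9 kcal/mol for that change, with eight of ten from -2.0 kcal/mol to -0.4 kcal/mol: this step lies under the lower end of that span. Here the allowance outweighs the class's median move, -0.9 kcal/mol; for a next step of this class computed alike, add the class's median to its barrier at B3LYP/def2-SVP and allow 1.1 kcal/mol either way for the barrier at B3LYP-D3(BJ)/def2-SVP: it held in eight of ten or more of these steps. Left as it stands, this step's 43.7 kcal/mol at B3LYP/def2-SVP lies 2.1 kcal/mol from its barrier at B3LYP-D3(BJ)/def2-SVP; the sum with the median, 42.8 kcal/mol, is 1.2 kcal/mol off, outside the allowance. The 128 steps counted include this step.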